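Two bonds change in `n1c(C)nc(c([c:4]1[Cl:5])C)N1CC(NC(c2c(N)c3c(s2)nnc(Cl)c3C)=O)C1.C1C[NH:1]CC1>>c1(C(NC2CN(C2)c2c([c:4]([NH+:1]3CCCC3)nc(C)n2)C)=O)sc2nnc(c(c2c1N)C)Cl.[Cl-:5]`: C4-N1 forms and C4-Cl5 breaks. The step is an attack of a neutral amine at a heteroaryl carbon that carries chlorine. C4 is a ring carbon of the substrate, flanked by a ring nitrogen and by a carbon that bears a methyl group. N1 is the ring nitrogen of the pyrrolidine, and it bears one hydrogen on both sides of the arrow. The left side carries no formal charge; on the right, N1 carries a positive formal charge and Cl5 stands apart as chloride. The second chlorine of the substrate, on another ring, is the same on both sides.

How high is the barrier of this step? And which quantity does that height refer to, given that one saddle point can be quoted as several numbers? For a first number a convention is needed: numbers mean gas-phase electronic energy, measured from the separate molecules, except where stated. A neural network potential named OrbMol v2 produced both energies and geometries. Under that convention the calculation gives the step a barrier of 15.0 kcal/mol above the separate molecules, in electronic energy. The path was followed from one starting conformer.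

The next kind of energy on hand is free energy. Its treatment of low modes after Grimme gives each vibration an entropy between that of a harmonic oscillator and that of a free rotor, closer to the rotor the softer the vibration, while zero-point energy and enthalpy stay harmonic. In the calculation, free energy (298 K, 1 atm, low modes treated after Grimme) instead of electronic energy lifts the barrier from the isolated molecules by 14.7 kcal/mol. The same saddle point then has a barrier of 29.7 kcal/mol above the isolated molecules, in free energy.

From where is the barrier counted? Two partners offer two possible zeros. The electronic barrier is 5.8 kcal/mol higher from the complex of both partners than from the isolated molecules. On the second zero the computation returns a barrier of 20.8 kcal/mol above the complex of the two partners, in electronic energy. In free energy the same saddle point has a barrier of 22.8 kcal/mol above the partners' complex, in free energy.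

Where does the step lead? This step has a reaction energy of -15.4 kcal/mol between the minima at either end, where the products remain together as an ion pair (a count that starts at the reactant complex), in electronic energy. The potential imitates ωB97M-V/def2-TZVPD. The energy of the saddle point was lowered by three tenths of a kcal/mol, to agree with DFT on steps of this kind.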